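On seeing `[CH2:7]=[CH:5][CH:8](N)[CH2:4][NH2:3]` drawn next to `C=N` and `[CH3:7]/[CH:5]=[CH:8]\N`, the forecaster thought of a fragmentation in which a hydrogen is handed round a ring. The forecaster reasoned that a strong carbon-carbon bond and a nitrogen-hydrogen bond would have to give way in one motion. It reasoned that the return would be only a carbon-nitrogen pi bond and a carbon-hydrogen bond, with the alkene merely moved along. Such a reaction should cost energy overall, and the forecaster concluded that the transition state would therefore sit toward the product side. The forecaster argued that the amino group on C8 would ease the cleavage by feeding its lone pair into the allylic unit as it develops. It thought the nitrogen would give up its hydrogen more readily than an alkyl carbon would, and that the imine would be a good home for the electron pair left behind. The barrier was therefore expected to lie above that of a simple pericyclic shift and below that of a bare scission of a carbon-carbon bond. For the geometry, the forecaster pictured the carbon-carbon bond as largely gone at the saddle, since the enamine fragment should be strongly stabilised. The hydrogen was expected to be past the midpoint of its journey from nitrogen to carbon.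

The labelled reaction is `N[CH:8]([CH:5]=[CH2:7])[CH2:4][NH2:3]>>[NH:3]=[CH2:4].N/[CH:8]=[CH:5]\[CH3:7]`. Read off the drawing, H3 leaves N3 and goes to the terminal alkene carbon C7. H3-N3 breaks, C7-H3 forms, and C8-C4 breaks, which splits the chain into two molecules. C4-N3 rises to a double bond in the imine. C8-C5 rises to a double bond in the enamine, and C7-C5 drops to a single bond. The reacting atoms form a ring of six atoms at the saddle point, and the path has a single stage.

The bond that splits the skeleton comes up for inspection now. The optimised structures have C8-C4 at 1.55 Å at the reactant end of the path, and then C8-C4 at 2.38 Å at the transition state. On that distance, the forecast of 2.15 Å for C8-C4 came out 0.23 Å too short. Next is the hydrogen on its way across. The starting amine shows H3-N3 at 1.02 Å at the reactant end of the path, and the saddle point has H3-N3 at 1.21 Å at the transition state with C7-H3 at 1.52 Å. The forecast of 1.35 Å for H3-N3 came out 0.14 Å too long, which counts as a hit. The motion over the top of the barrier belongs to a single imaginary frequency of 1026i cm-1; of the stretching of the three forming and breaking bonds in the imaginary mode, C7-H3 makes up 57%, and of the stretching of the three forming and breaking bonds in the imaginary mode, C8-C4 makes up 2%.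

How far has each bond come? A word on terms: by bond order is meant the Wiberg bond order in the IAO basis, by charge the IAO charge. For the carbon skeleton, C8-C4 stands at 69% of its change in bond order at the transition state. For the hydrogen, H3-N3 stands at 39% of its change in bond order and C7-H3 stands at 35% of its change in bond order. The hydrogen is thus short of the midpoint of its journey, not past it as the forecaster expected. Over the set, the three forming and breaking bonds have made 48% of their change in bond order on average. As to where the saddle point lies along the path, the blind forecast that the transition state would be late does not hold: this is a central transition state.

That leaves the energies, and the convention goes in front of them: barriers are counted from the minimum at the reactant end of the path; unless something else is named they are given in electronic energy, in the gas phase, at B3LYP-D3(BJ)/def2-SVP. From one end of the path to the other, the calculation finds a reaction energy in electronic energy between the minima at the two ends of the path at B3LYP-D3(BJ)/def2-SVP in the gas phase that comes to 9.3 kcal/mol. Single points on the same geometries give a 53.1 kcal/mol barrier in electronic energy above the minimum at the reactant end of the path at ωB97M-V/def2-TZVP//B3LYP-D3(BJ)/def2-SVP in the gas phase and a 51.3 kcal/mol barrier in electronic energy above the minimum at the reactant end of the path at M06-2X/def2-TZVP//B3LYP-D3(BJ)/def2-SVP in the gas phase. At the level of the geometry itself the climb is a 42.9 kcal/mol barrier in electronic energy above the minimum at the reactant end of the path at B3LYP-D3(BJ)/def2-SVP in the gas phase. Against this number, the blind forecast of 42.0 kcal/mol for the barrier in electronic energy above the minimum at the reactant end of the path at B3LYP-D3(BJ)/def2-SVP in the gas phase came out 0.9 kcal/mol too low, which counts as a hit.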